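Start with the drawing: `CCC(=O)[C:6]1=[CH:8][O:7][C:3]1(C)C>>CCC(=O)[C:6]([CH:8]=[O:7])=[C:3](C)C`. One bond has to break, O7-C3, and no new bond forms between atoms that were apart. As drawn, O7-C8 rises to a double bond, C6-C3 rises to a double bond, and C8-C6 drops to a single bond. The reactant holds a ring of four atoms. C6 bears the propanoyl group, C3 bears two methyl groups, and C8 carries a single hydrogen. So O7 ends as a carbonyl oxygen on C8, and C3 ends doubly bound to C6.

The step drawn here, read from left to right, is a four-electron ring opening of a 2H-oxete.

What has to be known before any height means something? Which energy is meant, by which method, and from which point the count starts. A figure for this opening needs its terms laid down: the setting, unless another is named: electronic energy, ωB97M-V/def2-TZVP//B3LYP-D3(BJ)/def2-SVP, the gas phase; a barrier is measured from the reactant at its lowest located minimum.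

How high, then, is the saddle point between the ring and the open chain? The opening faces a barrier of 23.5 kcal/mol at ωB97M-V/def2-TZVP//B3LYP-D3(BJ)/def2-SVP in the gas phase, in electronic energy, above the reactant at its lowest located minimum.

A sceptic next asks about the zero. The path has a minimum at its reactant end, a starting point of its own. Recounted on that footing, the calculation arrives at a barrier of 23.5 kcal/mol at ωB97M-V/def2-TZVP//B3LYP-D3(BJ)/def2-SVP in the gas phase, in electronic energy, above the minimum at the reactant end of the path.

What does the choice of method do to the figure, with the structures left untouched? With the saddle point and the minima on both sides kept as optimised at B3LYP-D3(BJ)/def2-SVP, the barrier in electronic energy above the reactant at its lowest located minimum in the gas phase comes to 19.7 kcal/mol at B3LYP-D3(BJ)/def2-SVP, 20.5 kcal/mol at B3LYP/6-31G(d), 26.1 kcal/mol at M06-2X/def2-TZVP, 22.5 kcal/mol at PBE0-D3(BJ)/def2-TZVP and 23.5 kcal/mol at ωB97M-V/def2-TZVP.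

And what moves, set against the method that built the geometries? Take the others one by one. To begin, with B3LYP-D3(BJ)/def2-SVP as the reference, B3LYP/6-31G(d)//B3LYP-D3(BJ)/def2-SVP moves the barrier, counted from the reactant at its lowest located minimum, by no more than 0.8 kcal/mol, which counts as about the same, in electronic energy in the gas phase. Then, with B3LYP-D3(BJ)/def2-SVP as the reference, M06-2X/def2-TZVP//B3LYP-D3(BJ)/def2-SVP gives a barrier, counted from the reactant at its lowest located minimum, that is 6.4 kcal/mol higher, in electronic energy in the gas phase. Lastly, with B3LYP-D3(BJ)/def2-SVP as the reference, PBE0-D3(BJ)/def2-TZVP//B3LYP-D3(BJ)/def2-SVP gives a barrier, counted from the reactant at its lowest located minimum, that is 2.8 kcal/mol higher, in electronic energy in the gas phase.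

Where does the step lead, once the carbonyl group at C8 stands? The opening has a reaction energy of -15.3 kcal/mol at B3LYP-D3(BJ)/def2-SVP in the gas phase, in electronic energy, between the minima at the two ends of the path. It also has a reaction energy of -12.0 kcal/mol at ωB97M-V/def2-TZVP//B3LYP-D3(BJ)/def2-SVP in the gas phase, in electronic energy, between the minima at the two ends of the path.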